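How high is the barrier of this step, when several different numbers get quoted for it?

Read the groups off the drawing: `C/[N+:4]([CH2-:5])=[CH:6]/[C:8](C)=O.CS[C:2]#[CH:1]>>CS[C:2]1=[CH:1][C@@H:6]([C:8](C)=O)[N:4](C)[CH2:5]1`. C6 carries an acetyl group and is double-bonded to N4, which bears a methyl group and a formal positive charge. C5 is a methylene end with a formal negative charge, also bonded to N4. In the other molecule, C2 carries a methylthio group and C1 is the terminal alkyne carbon. Two bonds form, C6-C1 and C5-C2. The product `CSC1=C[C@@H](C(C)=O)N(C)C1` holds a five-membered ring.

The step drawn here, read from left to right, is a 1,3-dipolar cycloaddition of an azomethine ylide to an alkyne.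

The forecaster reasoned that the acetyl group on C6 would dampen the nucleophilicity of the dipole. It reasoned that the alkyne would be electron-rich and no activated partner. It expected an imperfect electronic match from this, and it thought the thioether would lower the distortion cost somewhat. It concluded that the barrier should reflect that imperfect match. For the reaction energy, the forecaster reasoned that two strong sigma bonds would replace one alkyne pi bond and the delocalized pi system of the dipole. It expected the loss of charge separation to help too. It judged that the step should run downhill, and it expected the lost acetyl conjugation to offset this slightly.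

The setting, unless another is named: electronic energy, ωB97M-V/def2-TZVP//B3LYP-D3(BJ)/def2-SVP, the gas phase, with a barrier measured from the separated molecules. On that footing the step has a 3.1 kcal/mol barrier in electronic energy above the separated molecules at ωB97M-V/def2-TZVP//B3LYP-D3(BJ)/def2-SVP in the gas phase. The blind forecast of 13.0 kcal/mol for the barrier in electronic energy above the separated molecules at ωB97M-V/def2-TZVP//B3LYP-D3(BJ)/def2-SVP in the gas phase lies 9.9 kcal/mol over the calculated value.

That is one number of several. Zero-point energy is the vibrational energy that a molecule keeps even in its lowest state. With that term included, the step shows a 3.9 kcal/mol barrier in electronic energy with zero-point energy above the separated molecules at ωB97M-V/def2-TZVP//B3LYP-D3(BJ)/def2-SVP in the gas phase. Next in line stands a 3.6 kcal/mol barrier in enthalpy above the separated molecules at ωB97M-V/def2-TZVP//B3LYP-D3(BJ)/def2-SVP in the gas phase. Free energy brings a 16.0 kcal/mol barrier in free energy (harmonic, 1 atm) above the separated molecules at ωB97M-V/def2-TZVP//B3LYP-D3(BJ)/def2-SVP in the gas phase. Treating the low modes after Grimme gives a 16.8 kcal/mol barrier in free energy (low modes after Grimme, 1 atm) above the separated molecules at ωB97M-V/def2-TZVP//B3LYP-D3(BJ)/def2-SVP in the gas phase. Changing the standard state brings a 14.9 kcal/mol barrier in free energy (low modes after Grimme, 1 M) above the separated molecules at ωB97M-V/def2-TZVP//B3LYP-D3(BJ)/def2-SVP in the gas phase. Its harmonic partner is a 14.1 kcal/mol barrier in free energy (harmonic, 1 M) above the separated molecules at ωB97M-V/def2-TZVP//B3LYP-D3(BJ)/def2-SVP in the gas phase.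

Where does the count begin? So far every barrier started from the separated molecules. The two partners also form a complex, and that starting point gives a 7.7 kcal/mol barrier in electronic energy above the complex of the two partners at ωB97M-V/def2-TZVP//B3LYP-D3(BJ)/def2-SVP in the gas phase. In free energy the same starting point gives a 9.0 kcal/mol barrier in free energy (low modes after Grimme, 1 M) above the complex of the two partners at ωB97M-V/def2-TZVP//B3LYP-D3(BJ)/def2-SVP in the gas phase.

Where does the step lead? The path shows a reaction energy of -59.8 kcal/mol in electronic energy between the minima at the two ends of the path at B3LYP-D3(BJ)/def2-SVP in the gas phase. It ends with a reaction energy of -64.7 kcal/mol in electronic energy between the minima at the two ends of the path at ωB97M-V/def2-TZVP//B3LYP-D3(BJ)/def2-SVP in the gas phase. The two sides have a reaction energy of -73.9 kcal/mol in electronic energy between the separate, relaxed molecules of the two sides at ωB97M-V/def2-TZVP//B3LYP-D3(BJ)/def2-SVP in the gas phase. The blind forecast of -58.0 kcal/mol for the reaction energy in electronic energy between the separate, relaxed molecules of the two sides at ωB97M-V/def2-TZVP//B3LYP-D3(BJ)/def2-SVP in the gas phase lies 15.9 kcal/mol over the calculated value.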